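`[cH:3]1[cH:9][n:1][n:7][cH:6][n:2]1.CC[C:8](C)=[CH2:10]`

The bonds to be made, C9-C8 and C6-C10, and those that change their order are read from the labels of `[cH:3]1[cH:9][n:1][n:7][cH:6][n:2]1.CC[C:8](C)=[CH2:10]>>CC[C@@:8]1(C)[C@H:9]2[CH:3]=[N:2][C@H:6]([N:7]=[N:1]2)[CH2:10]1`. The step drawn here, read from left to right, is a Diels-Alder reaction of an azine with an alkene. The azine `[cH:3]1[cH:9][n:1][n:7][cH:6][n:2]1` is a triazine: a six-membered ring that runs C3, C9, N1, N7, C6, N2 and back to C3, with three carbons and three nitrogens. N1 and N7 are neighbours, and N2 stands apart from them. Each of C3, C9 and C6 carries one hydrogen, and the ring bears no other substituent. C6 stands between N7 and N2, and C9 stands between C3 and N1. Two ring atoms lie between C9 and C6 along either way round the ring. The alkene `[CH2:10]=[C:8](C)CC` has its double bond between C8 and C10. C10 is a methylene end with two hydrogens; C8 carries a methyl group and an ethyl group and bears no hydrogen. The azine takes up the alkene at C9 and C6. C9-C8 forms between the ring carbon next to N1 and the substituted alkene carbon, and C6-C10 forms between the ring carbon flanked by two nitrogens and the methylene end. C8-C10 drops to a single bond. In the ring, C9-N1, C3-C9, N7-C6 and C6-N2 each drop to a single bond, while N1-N7 and C3-N2 each rise to a double bond. No atom leaves. What is new in the product `CC[C@:8]1(C)[CH2:10][C@@H:6]2[N:2]=[CH:3][C@H:9]1[N:1]=[N:7]2` is a bicyclic skeleton: C9 and C6 are its bridgeheads, each bearing one hydrogen, linked by three two-atom bridges, C3-N2, N1-N7 and C8-C10, and C8 is now a quaternary carbon. Both barriers count from the separated molecules, at B3LYP-D3(BJ)/def2-SVP in the gas phase, with geometries and harmonic frequencies of that level; in this class two molecules meet at the saddle point. Vibrations keep half a quantum each even at absolute zero: the zero-point energy; its change on the way to the saddle point goes into the barrier. The barrier goes from 16.6 kcal/mol in electronic energy to 18.3 kcal/mol with zero-point energy: by +1.7 kcal/mol. In the 223 reactions counted for this class the median correction is +1.8 kcal/mol, four in five from +1.5 kcal/mol to +2.1 kcal/mol. What to try on a further reaction of the class: add 1.8 kcal/mol, allow a margin of 0.3 kcal/mol; at least four cases in five stayed inside that. Here: 18.4 kcal/mol by the sum, 18.3 kcal/mol by the calculation: 0.1 kcal/mol apart, inside the margin.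

How often such an estimate holds was counted on some computed cases of the class; for further cases it may hold less often.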